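The forecaster could see the two drawn structures, the list of bonds that change, the method and the medium. It could see no energy, no distance and no bond order from the calculation.

The reactant is `[H]/[O+]=C(/[C-:3]=[NH2+])[N:5]([CH2-:7])[CH:1](C)C` and the product is `C[CH:1](C)/[C:3](N)=C(/O)[N:5]=[CH2:7]`. In the reactant the isopropyl carbon C1 is bonded to N5, which also carries the methylene carbon C7 and the carbon bearing the protonated oxygen. C3 is bonded to that same carbon. As drawn, C3 and C7 carry negative formal charges, while the oxygen and the terminal nitrogen on C3 carry positive ones. The product is drawn without formal charges. Between the two pictures C1-N5 breaks and C1-C3 forms. The reacting atoms make a ring of four atoms at the transition state.

The forecaster reasoned that the isopropyl carbon would have to bridge N5 and C3 with partial bonds to both. It reasoned that a shift of this type would have no easy orbital arrangement. It thought that the migrating carbon could carry partial positive charge, and that the methyl groups on it and the nitrogen and oxygen groups nearby would help to support this. That support should bring the barrier down, but the forecaster thought that the tight geometry over a short span would keep it up. For the geometry, the forecaster expected the breaking carbon-nitrogen bond to be stretched well beyond a normal bond. It expected the forming carbon-carbon contact to be the longer of the two. The forecaster judged that breaking and making would be advanced to like degrees, so it expected a central transition state.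

Now the geometry of the saddle point. The calculation gives lengths of 2.63 Å for C1-C3 and 2.25 Å for C1-N5 at the transition state. A word on definitions: charges are IAO charges and bond orders are Wiberg bond orders in the IAO basis, at B3LYP-D3(BJ)/def2-SVP on the data set's geometries. On that footing the calculation gives a C1-C3 bond order of 0.25 at the transition state and a C1-N5 bond order of 0.28. On how far each has come: C1-C3 has made 22% of its change in bond order, and C1-N5 has made 70% of its change in bond order. Breaking is thus further along than making, against the forecast that the two would be advanced to like degrees. For the pair, on average the two forming and breaking bonds stand at 46% of their change in bond order. The bond from N5 to the methylene carbon shows a C7-N5 bond order of 1.61. The charges come out as 0.00 e on C1, -0.16 e on N5 and -0.20 e on C3.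

Next the energies, with the convention stated once: what follows is electronic energy at B3LYP-D3/TZVP in the gas phase wherever nothing else is named, with each barrier counted from the reactant as the data set optimised it on its own. The energies are the RGD1 data set's own, at B3LYP-D3/TZVP; the set assigned the saddle point to this reaction with a trained classifier and reports no path followed from it at a DFT level; bond orders and charges are ours, at B3LYP-D3(BJ)/def2-SVP on the data set's geometries. The calculation gives a 39.4 kcal/mol barrier in electronic energy at B3LYP-D3/TZVP in the gas phase (above the reactant as the data set optimised it on its own). Between the two sides it gives a reaction energy of -51.9 kcal/mol in electronic energy at B3LYP-D3/TZVP in the gas phase (between the molecules of the two sides, each as the data set optimised it on its own). For the way back it gives a reverse barrier of 91.4 kcal/mol in electronic energy at B3LYP-D3/TZVP in the gas phase (above the product as the data set optimised it on its own).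

Item by item, then. On the height of the barrier: the blind forecast of 32.0 kcal/mol for the barrier in electronic energy at B3LYP-D3/TZVP in the gas phase (above the reactant as the data set optimised it on its own) came out 7.4 kcal/mol too low. On the forming bond: the blind forecast of 2.25 Å for C1-C3 at the transition state came out 0.38 Å too short. On the breaking bond: the forecast of 2.05 Å for C1-N5 came out 0.20 Å too short. On the position of the saddle point: the blind forecast that the transition state would be central holds: this is a central transition state.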